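`[CH2:5]=[CH:4][CH:1]=[CH2:2].N#Cc1cccc([CH:7]=[O:8])c1`

Start with what hangs on the reacting atoms. The aldehyde carbon C7 carries one hydrogen, the double bond to O8 and a benzene ring, and that ring holds a cyano group meta to C7. The diene carries no substituent at all: C5 and C2 are bare methylene ends, and C4 and C1 each hold one hydrogen.

`[CH2:5]=[CH:4][CH:1]=[CH2:2].N#Cc1cccc([CH:7]=[O:8])c1>>N#Cc1cccc([C@@H:7]2[CH2:5][CH:4]=[CH:1][CH2:2][O:8]2)c1`

The step drawn here, read from left to right, is a hetero-Diels-Alder reaction of a diene with a heterodienophile.

Reading the drawing, two new bonds form, C5-C7 and C2-O8. C7-O8 drops to a single bond, C5-C4 and C1-C2 each drop to a single bond, and C4-C1 rises to a double bond. The product is a six-membered ring holding O8, with the cyano-bearing benzene ring on C7.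

At the saddle point the reacting atoms form a ring of six atoms, and the shape is exo. That saddle point and the minima on both sides were optimised at B3LYP-D3(BJ)/def2-SVP, and each other level is a single point on those geometries. Here the level is B3LYP-D3(BJ)/def2-SVP in the gas phase, energies are told in electronic energy and a barrier is measured from the separated molecules, save where something else is named.

How high is the barrier to this step? And how far does that number differ from one level to the next?

Take the shifts before the barriers, and stay on the same basis set to begin with. Set against B3LYP-D3(BJ)/def2-SVP, B3LYP/def2-SVP//B3LYP-D3(BJ)/def2-SVP raises the barrier, counted from the separated molecules, by 8.2 kcal/mol; both barriers are in electronic energy in the gas phase. Still on that basis set, the next level has another functional. Set against B3LYP-D3(BJ)/def2-SVP, ωB97X-D/def2-SVP//B3LYP-D3(BJ)/def2-SVP raises the barrier, counted from the separated molecules, by 3.6 kcal/mol; both barriers are in electronic energy in the gas phase. Now the basis set changes. Set against B3LYP-D3(BJ)/def2-SVP, B3LYP-D3(BJ)/def2-TZVP//B3LYP-D3(BJ)/def2-SVP raises the barrier, counted from the separated molecules, by 3.2 kcal/mol; both barriers are in electronic energy in the gas phase. The last level differs in both functional and basis set. Set against B3LYP-D3(BJ)/def2-SVP, PBE0-D3(BJ)/def2-TZVP//B3LYP-D3(BJ)/def2-SVP moves the barrier, counted from the separated molecules, by 0.1 kcal/mol: the two values count as about the same; both barriers are in electronic energy in the gas phase.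

Now the barriers themselves, in the same order. The geometry's own level is the reference, with a 20.7 kcal/mol barrier in electronic energy above the separated molecules at B3LYP-D3(BJ)/def2-SVP in the gas phase. The calculation then has a 28.9 kcal/mol barrier in electronic energy above the separated molecules at B3LYP/def2-SVP//B3LYP-D3(BJ)/def2-SVP in the gas phase. Next in line stands a 24.3 kcal/mol barrier in electronic energy above the separated molecules at ωB97X-D/def2-SVP//B3LYP-D3(BJ)/def2-SVP in the gas phase. After that comes a 23.9 kcal/mol barrier in electronic energy above the separated molecules at B3LYP-D3(BJ)/def2-TZVP//B3LYP-D3(BJ)/def2-SVP in the gas phase. The final entry is a 20.6 kcal/mol barrier in electronic energy above the separated molecules at PBE0-D3(BJ)/def2-TZVP//B3LYP-D3(BJ)/def2-SVP in the gas phase.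

Where does the product lie against the two starting molecules? The step has a -23.8 kcal/mol reaction energy in electronic energy between the separate, relaxed molecules of the two sides at B3LYP-D3(BJ)/def2-SVP in the gas phase. Going through the levels in the same order, the first entry is a -17.5 kcal/mol reaction energy in electronic energy between the separate, relaxed molecules of the two sides at B3LYP/def2-SVP//B3LYP-D3(BJ)/def2-SVP in the gas phase. The next is a -30.0 kcal/mol reaction energy in electronic energy between the separate, relaxed molecules of the two sides at ωB97X-D/def2-SVP//B3LYP-D3(BJ)/def2-SVP in the gas phase. Then comes a -17.5 kcal/mol reaction energy in electronic energy between the separate, relaxed molecules of the two sides at B3LYP-D3(BJ)/def2-TZVP//B3LYP-D3(BJ)/def2-SVP in the gas phase. The series closes with a -28.2 kcal/mol reaction energy in electronic energy between the separate, relaxed molecules of the two sides at PBE0-D3(BJ)/def2-TZVP//B3LYP-D3(BJ)/def2-SVP in the gas phase.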